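We write `Cl[C:6]([CH:4]=[CH2:8])=[CH2:9].C[C:3](C=O)=[CH2:5]>>C[C@@:3]1(C=O)[CH2:8][CH:4]=[C:6](Cl)[CH2:9][CH2:5]1` on the board and look at it for a moment. Two new bonds have to be made, C8-C3 and C9-C5. Nothing is drawn as breaking outright. What changes in the old skeleton is this: C8-C4 drops to a single bond, C6-C9 drops to a single bond, C3-C5 drops to a single bond, and C4-C6 rises to a double bond. The step drawn here, read from left to right, is a Diels-Alder reaction.

Let us place the substituents. C6 carries the chlorine, and it keeps it. C3 carries a methyl group and the formyl group, and in the product it is a ring carbon bearing both. Reading round that product, we pass C3, C8, C4, C6, C9 and C5, so a six-membered ring closes. Four of those carbons come from the chlorinated molecule and two from the aldehyde.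

We have a saddle point for this step, optimised along with the minima on both sides at B3LYP-D3(BJ)/def2-SVP in the gas phase. There the reacting atoms form a ring of six atoms, and the transition state is endo, with the formyl group s-cis to the C3-C5 double bond. Every other level on our board is a single point on those structures. So we have two questions. How high is the barrier at each level, and how far apart do the levels stand?

We need a convention before we write anything down: unless something else is named, barriers are counted from the separated molecules and given in electronic energy, in the gas phase, at B3LYP-D3(BJ)/def2-SVP. For the geometry's own level, the calculation finds a barrier that comes to 12.3 kcal/mol above the separated molecules, in electronic energy at B3LYP-D3(BJ)/def2-SVP in the gas phase. The next single point brings a barrier that comes to 21.2 kcal/mol above the separated molecules, in electronic energy at B3LYP/6-31G(d)//B3LYP-D3(BJ)/def2-SVP in the gas phase. We turn to another name on the list and write down a barrier that comes to 17.1 kcal/mol above the separated molecules, in electronic energy at M06-2X/6-311+G(d,p)//B3LYP-D3(BJ)/def2-SVP in the gas phase. Closing the column, the computed entry is a barrier that comes to 19.6 kcal/mol above the separated molecules, in electronic energy at ωB97X-D/def2-TZVP//B3LYP-D3(BJ)/def2-SVP in the gas phase.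

Now the other end of the path. Where does the product stand against the two starting molecules? We begin again with the geometry's own level and note a -43.0 kcal/mol reaction energy between the separate, relaxed molecules of the two sides, in electronic energy at B3LYP-D3(BJ)/def2-SVP in the gas phase. Beside it we put a -35.0 kcal/mol reaction energy between the separate, relaxed molecules of the two sides, in electronic energy at B3LYP/6-31G(d)//B3LYP-D3(BJ)/def2-SVP in the gas phase. The next line on the board carries a -45.1 kcal/mol reaction energy between the separate, relaxed molecules of the two sides, in electronic energy at M06-2X/6-311+G(d,p)//B3LYP-D3(BJ)/def2-SVP in the gas phase. The column closes with a -44.2 kcal/mol reaction energy between the separate, relaxed molecules of the two sides, in electronic energy at ωB97X-D/def2-TZVP//B3LYP-D3(BJ)/def2-SVP in the gas phase.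

Back to the barriers, and we take the single points in the same order, each against the geometry's own level. For the opening pair, from B3LYP-D3(BJ)/def2-SVP to B3LYP/6-31G(d)//B3LYP-D3(BJ)/def2-SVP the barrier, counted from the separated molecules, rises by 8.9 kcal/mol; both barriers are in electronic energy in the gas phase. For the second pair, from B3LYP-D3(BJ)/def2-SVP to M06-2X/6-311+G(d,p)//B3LYP-D3(BJ)/def2-SVP the barrier, counted from the separated molecules, rises by 4.8 kcal/mol; both barriers are in electronic energy in the gas phase. And for the third pair, from B3LYP-D3(BJ)/def2-SVP to ωB97X-D/def2-TZVP//B3LYP-D3(BJ)/def2-SVP the barrier, counted from the separated molecules, rises by 7.3 kcal/mol; both barriers are in electronic energy in the gas phase.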